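Start with what is drawn. The first molecule, `CC[C:4]#[N+:7][N-:9]C`, is a chain of three atoms, C4, N7 and N9, with an ethyl group on the carbon end C4 and a methyl group on the nitrogen end N9. It has a formal plus charge on N7 and a formal minus charge on N9. The second molecule, `CC(=O)[C:8](C)=[CH2:6]`, has a double bond between C6 and C8. C6 is a methylene end with no substituent, while C8 carries a methyl group and an acetyl group.

The two ends of the first molecule can meet that double bond in two ways. In `CC[C:4]#[N+:7][N-:9]C.CC(=O)[C:8](C)=[CH2:6]>>CC[C:4]1=[N:7][N:9](C)[CH2:6][C@@:8]1(C)C(C)=O`, C4-C8 forms and N9-C6 forms, and the carbon bearing the methyl and acetyl groups ends up bonded to C4. This is the path named substituted carbon at carbon. In `CC[C:4]#[N+:7][N-:9]C.CC(=O)[C:8](C)=[CH2:6]>>CC[C:4]1=[N:7][N:9](C)[C@@:8](C)(C(C)=O)[CH2:6]1`, C4-C6 forms and N9-C8 forms, and that same carbon ends up bonded to N9. This is the path named substituted carbon at nitrogen. On each path the double bond between C6 and C8 drops to a single bond, and the triple bond between C4 and N7 drops to a double bond. Each product holds a five-membered ring made of C4, N7, N9, C6 and C8.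

From the structures one would expect a normal pairing of the two molecules. The forecaster reasoned that C4 would be the electron-rich end of the dipole. It reasoned that conjugation with the carbonyl group would deplete C6, so the strongest early contact should be C4 with C6. The forecaster thought that N9 should then close onto C8, which it mistakenly supposed would grow electron-poor as C4 pushed density into C6; such a push would make C8 more electron-rich, as in an enolate. The forecaster argued that the rival path would force C4 onto C8 and build a quaternary centre there. It reasoned that this path would also bond C4 to the less depleted carbon. The forecaster expected that the substituted carbon at nitrogen path would have the lower barrier.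

The setting, unless another is named: electronic energy, ωB97M-V/def2-TZVP//B3LYP-D3(BJ)/def2-SVP, the gas phase; a barrier is measured from the separated molecules. Turning to the two barriers, the blind forecast that the substituted carbon at nitrogen path would have the lower barrier does not hold: the barrier in electronic energy above the separated molecules at ωB97M-V/def2-TZVP//B3LYP-D3(BJ)/def2-SVP in the gas phase on the substituted carbon at carbon path, 0.2 kcal/mol, and that on the substituted carbon at nitrogen path, 0.3 kcal/mol, are about the same.

Next come the two saddle points, each with a ring of five reacting atoms. Both are s-trans, with the oxygen of the carbonyl group on C8 on the side of its bond to C8 away from the double bond between C6 and C8. For following the bonds, by bond order is meant the Wiberg bond order in the IAO basis, at B3LYP-D3(BJ)/def2-SVP. The optimised structure on the first path has lengths of 2.43 Å for C4-C8 and 2.26 Å for N9-C6 at the transition state of the substituted carbon at carbon path. At that point the two forming bonds have made 23% of their change in bond order on average. The rival saddle point has lengths of 2.29 Å for C4-C6 and 2.59 Å for N9-C8 at the transition state of the substituted carbon at nitrogen path, and there the two forming bonds have made 19% of their change in bond order on average.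

Back to the energies: the barrier in electronic energy above the separated molecules at ωB97M-V/def2-TZVP//B3LYP-D3(BJ)/def2-SVP in the gas phase of the substituted carbon at nitrogen path and that of the substituted carbon at carbon path lie 0.1 kcal/mol apart, which counts as about the same. The substituted carbon at carbon path and the substituted carbon at nitrogen path lie too close to name a winner.

What separates the two saddle points? The synchronicity at the transition state of the substituted carbon at nitrogen path, 0.70, is smaller than that at the transition state of the substituted carbon at carbon path, 0.81. As for position along the path, the transition state is early in both paths.

The products are `CCC1=NN(C)C[C@@]1(C)C(C)=O` and `CCC1=NN(C)[C@@](C)(C(C)=O)C1`. For these two, the reaction energy in electronic energy between the separate, relaxed molecules of the two sides at ωB97M-V/def2-TZVP//B3LYP-D3(BJ)/def2-SVP in the gas phase on the substituted carbon at carbon path, -68.5 kcal/mol, and that on the substituted carbon at nitrogen path, -69.4 kcal/mol, are about the same. One more pair of barriers remains: the barrier in electronic energy above the separated molecules at B3LYP-D3(BJ)/def2-SVP in the gas phase on the substituted carbon at carbon path, -3.9 kcal/mol, and that on the substituted carbon at nitrogen path, -4.4 kcal/mol, are about the same.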